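Start with what the drawing settles. In `c1ccc([C:3]#[N+:5][S-:7])cc1.Br[C:8]#[CH:4]>>Br[c:8]1[s:7][n:5][c:3](-c2ccccc2)[cH:4]1` C3 carries the phenyl ring and is triple-bonded to N5, and N5 is bonded to S7. N5 bears a formal plus charge and S7 a formal minus charge. On the other partner, C8 carries the bromine and C4 carries the hydrogen. Two bonds must form: C3-C4 and S7-C8. The product `Brc1cc(-c2ccccc2)ns1` has a five-membered ring.

The step drawn here, read from left to right, is a 1,3-dipolar cycloaddition of a nitrile sulfide to an alkyne.

What has to be known about this step? How high the climb is, and where it ends.

The forecaster reasoned that a nitrile sulfide should be a high-energy dipole with a soft sulfur end. It thought bromine would polarise the triple bond and activate the alkyne. The forecaster concluded that the barrier should be low. The forecaster reasoned that two pi bonds would give way to two new single bonds. It expected a weak dipole to be consumed and a new aromatic ring to be gained. It concluded that the reaction energy should be strongly negative.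

Before any number can answer, the count needs its terms: what follows is electronic energy at ωB97M-V/def2-TZVP on geometries from B3LYP-D3(BJ)/def2-SVP in the gas phase, with each barrier counted from the separated molecules, wherever nothing else is named.

How high is the climb, then? The step has to clear a barrier that comes to 11.9 kcal/mol in electronic energy above the separated molecules at ωB97M-V/def2-TZVP//B3LYP-D3(BJ)/def2-SVP in the gas phase. The blind forecast of 10.0 kcal/mol for the barrier in electronic energy above the separated molecules at ωB97M-V/def2-TZVP//B3LYP-D3(BJ)/def2-SVP in the gas phase was 1.9 kcal/mol too low, which counts as a hit.

A sceptic asks next where that count begins. Can it start elsewhere? The complex of the two partners offers a second zero. That zero yields a barrier that comes to 16.0 kcal/mol in electronic energy above the complex of the two partners at ωB97M-V/def2-TZVP//B3LYP-D3(BJ)/def2-SVP in the gas phase.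

How far apart do the two zeros lie? The method that supplied the geometries can answer that.

Counted from the complex of the two partners the barrier in electronic energy at B3LYP-D3(BJ)/def2-SVP in the gas phase is 5.2 kcal/mol higher than counted from the separated molecules. One caution: in a basis of this size each partner borrows the other's basis functions once the two are close, which lowers the complex and the transition state by a few kcal/mol against the separated molecules (basis-set superposition).

The next question is what the choice of method does to the barrier. Keeping the structures of the saddle point and of the minima on both sides as B3LYP-D3(BJ)/def2-SVP gave them, the barrier in electronic energy above the separated molecules in the gas phase is 8.1 kcal/mol at B3LYP-D3(BJ)/def2-SVP, 14.9 kcal/mol at B3LYP/6-31G(d), 12.3 kcal/mol at M06-2X/6-31G(d), 7.8 kcal/mol at PBE0-D3(BJ)/def2-SVP and 11.9 kcal/mol at ωB97M-V/def2-TZVP. Each alternative can also be set against the geometry's own method. Take the first: with B3LYP-D3(BJ)/def2-SVP as the reference, B3LYP/6-31G(d)//B3LYP-D3(BJ)/def2-SVP gives a barrier, counted from the separated molecules, that is 6.8 kcal/mol higher, in electronic energy in the gas phase. Next, with B3LYP-D3(BJ)/def2-SVP as the reference, M06-2X/6-31G(d)//B3LYP-D3(BJ)/def2-SVP gives a barrier, counted from the separated molecules, that is 4.2 kcal/mol higher, in electronic energy in the gas phase. And for the third, with B3LYP-D3(BJ)/def2-SVP as the reference, PBE0-D3(BJ)/def2-SVP//B3LYP-D3(BJ)/def2-SVP moves the barrier, counted from the separated molecules, by no more than 0.3 kcal/mol, in electronic energy in the gas phase: the two values count as about the same.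

What happens once the molecules are surrounded by a continuum? Four settings can be checked, one at a time. Going from the gas phase to a conductor-like polarizable continuum model of acetonitrile at B3LYP-D3(BJ)/def2-SVP, in electronic energy, raises the barrier, counted from the separated molecules, by 2.1 kcal/mol. Then, going from the gas phase to the SMD (solvation model based on density) continuum model of acetonitrile at B3LYP-D3(BJ)/def2-SVP, in electronic energy, raises the barrier, counted from the separated molecules, by 1.6 kcal/mol. Going from the gas phase to a conductor-like polarizable continuum model of toluene at B3LYP-D3(BJ)/def2-SVP, in electronic energy, raises the barrier, counted from the separated molecules, by 1.1 kcal/mol. Finally, going from the gas phase to the SMD (solvation model based on density) continuum model of toluene at B3LYP-D3(BJ)/def2-SVP, in electronic energy, raises the barrier, counted from the separated molecules, by 1.4 kcal/mol.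

That leaves the question of where the step ends. The path closes with a -86.2 kcal/mol reaction energy in electronic energy between the minima at the two ends of the path at ωB97M-V/def2-TZVP//B3LYP-D3(BJ)/def2-SVP in the gas phase. The calculation also finds a -78.7 kcal/mol reaction energy in electronic energy between the minima at the two ends of the path at B3LYP-D3(BJ)/def2-SVP in the gas phase. The two sides show a -90.3 kcal/mol reaction energy in electronic energy between the separate, relaxed molecules of the two sides at ωB97M-V/def2-TZVP//B3LYP-D3(BJ)/def2-SVP in the gas phase. The blind forecast of -68.0 kcal/mol for the reaction energy in electronic energy between the separate, relaxed molecules of the two sides at ωB97M-V/def2-TZVP//B3LYP-D3(BJ)/def2-SVP in the gas phase was 22.3 kcal/mol too high.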